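The question is how high the barrier of this step lies and how long the two changing bonds are at the saddle point. The forecaster saw the structures, the bonds that change, the level and the medium, and it saw no number of the calculation. The reaction as drawn is `c1(c(OC)ccc(-c2nn[c:2](c(c2)Cc2ccccc2)[O-:9])c1)OC.c1c(ccc(c1)[CH2:8][Br:3])F>>c1(c(cc(-c2cc(Cc3ccccc3)[c:2]([O:9][CH2:8]c3ccc(cc3)F)nn2)cc1)OC)OC.[Br-:3]`.

As drawn, the step is a halide displacement at carbon by an aryloxide.

In the drawing, O9 bears the negative charge and is bonded to C2 of the substrate. C8 is the methylene carbon of the fluorobenzyl bromide and is bonded to Br3. O9-C8 forms and C8-Br3 breaks. Bromide is the second product.

The forecaster pictured O9 attacking C8 from the back side as bromide leaves. It reasoned that the charge of the oxygen would spread into the diazine ring and onto the ring nitrogen next to C2, so the nucleophile should be much weaker than an alkoxide. The forecaster expected the benzylic position to help the transition state through overlap of the ring with the bonds that change, and it thought the para fluorine would change little. Bromide should be a good leaving group. The forecaster inferred a value for the barrier from these factors.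

It reasoned that a strong carbon-oxygen bond would form and that the charge would move to bromide, so the step should be clearly exothermic. The forecaster expected this to give a somewhat early transition state, and it thought a benzylic transition state would tend to be loose. It expected C8-Br3 to be stretched at the saddle point and O9-C8 to stand well beyond its final length.

Structures and energies were taken from OrbMol v2 (a neural network potential).

The measure is gas-phase electronic energy, from the complex of the two partners, unless noted.

This step has a barrier that comes to 13.0 kcal/mol. The blind forecast of 12.0 kcal/mol for the barrier ended up 1.0 kcal/mol too low. One starting conformer stands behind the barrier.

Now the electronic picture of the saddle point. Charges and Wiberg bond orders stem from GFN2-xTB. The substrate has given up charge at the transition state, and the fluorobenzyl bromide has taken up charge at the saddle point. The three bonds on record carry a bond order of 0.29 for O9-C8 in the transition structure, a bond order of 0.49 for C8-Br3 and a bond order of 1.37 for C2-O9.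

Next come the lengths, one bond at a time. The breaking bond shows C8-Br3 measuring 1.99 Å at the reactant end and a C8-Br3 distance of 2.46 Å at the saddle point. The guess of 2.36 Å for C8-Br3 turned out 0.10 Å too short.

The forming bond shows O9-C8 of length 1.45 Å at the path's product end and an O9-C8 distance of 2.07 Å at the transition state. The forecast of 2.07 Å for O9-C8 turned out right to the printed digit. The potential stands in for ωB97M-V in def2-TZVPD.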